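`C[CH:4](C)[N:2]=[CH2:9]`

Start with what sits on the reacting atoms, which you can read straight off the drawing: C4 carries two methyl groups and H4, and C9 is a methylene end carrying H9 and one further hydrogen, in `C[CH:4](C)[N:2]=[CH2:9]>>C[C:4](C)=[N+:2]=[CH-:9].[H][H]`. The bonds that change in this step: a hydrogen-hydrogen bond forms, two carbon-hydrogen bonds break and a carbon-nitrogen single bond becomes a double bond; the members of its class, steps that start from one molecule, drawn from two public data sets and recomputed here, share this pattern. For the class it counts which bonds change and which of them share an atom, nothing else in the molecule; no member has more than 7 non-hydrogen atoms. What are you looking at on the left? An imine: one neutral molecule in which N2 stands between the two carbons, joined to C4 by a single bond and to C9 by a double bond. Which hydrogens take part? H4 on C4 and H9 on C9, two atoms on different carbons, four bonds apart as drawn. C4-H4 breaks, C9-H9 breaks, H9-H4 forms, and C4-N2 rises to a double bond. What comes out? Two molecules. One is molecular hydrogen, made of H9 and H4. The other has two double bonds meeting at N2, which bears a formal positive charge; C4 bears its two methyl groups and no hydrogen, and C9 bears one hydrogen and a formal negative charge. One level throughout, B3LYP-D3(BJ)/def2-SVP, gas phase, geometries and harmonic frequencies included; in this class one molecule passes through the saddle point; each barrier is taken from the minimum at the reactant end of the path. No vibration is ever at rest; what all of them keep at absolute zero is the zero-point energy, and its change enters the barrier. A correction of -5.8 kcal/mol leads from this step's barrier of 69.4 kcal/mol in electronic energy to 63.6 kcal/mol with zero-point energy. Over 40 counted steps of the class: a median correction of -6.0 kcal/mol, -6.4 kcal/mol to -5.3 kcal/mol for four in five; this step's correction lies inside that range. On a further step of the class take 6.0 kcal/mol off the electronic barrier and keep a margin of 0.7 kcal/mol: that held in at least four of five counted steps. Applied here the rule yields 63.4 kcal/mol, the calculation 63.6 kcal/mol; that leaves 0.2 kcal/mol, which is inside the margin. This step's electronic barrier is better taken from ωB97M-V/def2-TZVP, which on the same geometries gives 76.8 kcal/mol.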